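In `C/[N:2]=[CH:4]\N[CH:8](C)[CH:9](C)[NH2:3]>>C[NH:2][CH:4]1N[CH:8]1C.[H]/[N:3]=[CH:9]\C` the bonds to be made are C8-C4 and N2-H3, and the bonds to be broken are C8-C9 and N3-H3. The steps of its class are taken from two public data sets and computed anew: those in which the same pattern of bonds between the same elements forms, breaks and changes in order. The single reactant, `C/[N:2]=[CH:4]\N[CH:8](C)[CH:9](C)[NH2:3]`, is an amidine joined to a primary amine through a two-carbon chain. Its amidine carbon, C4, bears one hydrogen, a double bond to N2 and a single bond to a second nitrogen, which carries no label, one hydrogen and the chain. N2 bears a methyl group and no hydrogen. The chain consists of C8 and C9, each a carbon with one hydrogen and one methyl group. C8 is bonded to the unlabelled nitrogen and C9 to N3, and N3 bears two hydrogens, one of which is H3. All three species are drawn neutral, with no formal charge on any atom.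

In the step, C8-C9 breaks and C8 forms its new bond to the amidine carbon C4. H3 passes from N3 to N2. C9-N3 rises to a double bond and C4-N2 drops to a single bond. At the saddle point the reacting atoms C4, N2, H3, N3, C9 and C8 form a ring of six atoms; the unlabelled nitrogen is no member of that ring.

One molecule gives two. The first, `C[NH:2][CH:4]1N[CH:8]1C`, is an aziridine: a three-membered ring of C4, C8 and the unlabelled nitrogen, with a methyl group on C8 and a methylamino group on C4, its nitrogen N2 now bearing the former H3. The second, `[H]/[N:3]=[CH:9]\C`, is an imine, with one hydrogen left on N3.

Both barriers are electronic energies in the gas phase, counted from the minimum at the reactant end of the path, on geometries from B3LYP-D3(BJ)/def2-SVP. This step's barrier reads 81.4 kcal/mol at B3LYP/def2-SVP and 80.0 kcal/mol at B3LYP-D3(BJ)/def2-SVP, a move by -1.4 kcal/mol. Over 42 steps of the class, computed alike, that change has a median of -0.8 kcal/mol; its middle eight tenths run from -2.1 kcal/mol to +0.1 kcal/mol: this step lies inside that span. What to allow for on a next step of this class computed alike: 1.3 kcal/mol around the barrier at B3LYP/def2-SVP with the class's median added, as in eight of ten or more of these steps. On this step itself 81.4 kcal/mol with the median added gives 80.6 kcal/mol, 0.6 kcal/mol from the 80.0 kcal/mol at B3LYP-D3(BJ)/def2-SVP: within that allowance; with nothing added the two barriers lie 1.4 kcal/mol apart; this step is itself among the 42 steps counted.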